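`CC(C)(C)[N:5]=[N+:3]=[N-:1].FC(F)(F)[C:2]#[CH:7]`

Study notes, one azide and one alkyne. A tert-butyl group sits on N5, one end of the azide `CC(C)(C)[N:5]=[N+:3]=[N-:1]`; N3 in the middle carries the formal plus charge and N1 at the far end carries the formal minus charge. The alkyne `FC(F)(F)[C:2]#[CH:7]` has a trifluoromethyl group on C2 and a hydrogen on C7. The product side is one molecule, `CC(C)(C)[n:5]1[n:3][n:1][cH:7][c:2]1C(F)(F)F`, with a five-membered ring of three nitrogens and two carbons.

As drawn, from left to right, this step is a 1,3-dipolar cycloaddition of an azide to an alkyne.

Two bonds form: N5-C2 and N1-C7. The new bond N5-C2 joins the atom bearing the tert-butyl group to the atom bearing the trifluoromethyl group, and these two groups stand on neighbouring ring atoms in the product. The new bond N1-C7 joins the negatively charged end of the azide to the alkyne carbon that bears the hydrogen. The atoms of N3-N1 and of C2-C7 stay bonded to each other. In the drawing N3-N1 starts as a double bond and C2-C7 as a triple bond, and on the product side both are ring bonds. The triple bond and the open azide chain are gone from the product side, and the product is drawn with no formal charge on any atom.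

The class is one in which two molecules become one; each reaction energy is the difference between the separate, relaxed molecules of the two sides: what the product side has, less what the reactant side has; a single level serves throughout, B3LYP-D3(BJ)/def2-SVP in the gas phase, for geometries and harmonic frequencies too. The electronic reaction energy of this step, -76.4 kcal/mol, becomes -71.2 kcal/mol with zero-point energy: the correction amounts to +5.2 kcal/mol. Zero-point energy is what vibrations hold even at absolute zero; one molecule made from two has more vibrations than the two had together. Over all 22,029 computed steps in which two molecules become one, whatever their class, none larger than 28 non-hydrogen atoms, around a median of +4.5 kcal/mol, four in five of the corrections lie from +3.4 kcal/mol to +5.6 kcal/mol; without a class to go by, the estimate is the electronic reaction energy plus 4.5 kcal/mol, give or take 1.1 kcal/mol. That margin comes from the classes counted, most of them cycloadditions, and holds less often outside them. Narrowed to this class (427 counted steps) the median correction is +4.9 kcal/mol and four in five fall between +4.3 kcal/mol and +5.3 kcal/mol; the step told here stands inside that range. The reaction energy with zero-point energy of a further step of this class is estimated by its electronic reaction energy plus 4.9 kcal/mol, the margin being 0.6 kcal/mol, that range's farthest reach from its median; such a margin covers the correction alone and says nothing of how accurate either reaction energy is. Here the rule by the count of molecules yields -71.9 kcal/mol and the calculation -71.2 kcal/mol: a gap of 0.7 kcal/mol, inside that rule's margin of 1.1 kcal/mol. The class's rule on this step: -76.4 kcal/mol plus 4.9 kcal/mol gives -71.5 kcal/mol, 0.3 kcal/mol from the computed -71.2 kcal/mol, inside the class's margin of 0.6 kcal/mol; the nearer estimate is the class's.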